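Let us put the two reactants side by side on the board: `C=[C:4](C)[C:3](C)(O)[C-:1]=[NH2+:2]` for the methyl member and `C=[C:4](C)[C:3](O)(O)[C-:1]=[NH2+:2]` for the hydroxy member. In both, C1 is drawn with a negative formal charge and is doubly bonded to N2, which carries two hydrogens and the positive charge. C1 is attached to C3, and C3 carries a hydroxyl group, the isopropenyl group through C4, and one further group. That further group is the only thing we change: a methyl group in one case, a second hydroxyl group in the other. It sits directly on C3, an atom that gives up a bond in the step.

What has to happen can be read from the methyl case, `C=[C:4](C)[C:3](C)(O)[C-:1]=[NH2+:2]>>C=[C:4](C)/[C:1]([NH2:2])=[C:3](/C)O`. C1-C4 forms and C3-C4 breaks, and the three reacting carbons make a ring of three atoms on the way.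

What would one expect from the structures alone? The forecaster pictured C4 sliding across with the bonding pair, and it reasoned that C3 would become short of electrons on the way. The forecaster argued that an oxygen lone pair should support such a carbon better than a methyl group could. It thought that two oxygens on C3 should also weaken the departing bond already in the reactant. The hydroxy member was therefore expected to cross the clearly lower barrier.

Now we need energies, and throughout energies are given in electronic energy at ωB97M-V/def2-TZVP//B3LYP-D3(BJ)/def2-SVP in the gas phase, unless something else is named, and a barrier is counted from the minimum at the reactant end of the path. On the barriers, the blind forecast that the hydroxy member would have the lower barrier does not hold: the barrier in electronic energy above the minimum at the reactant end of the path at ωB97M-V/def2-TZVP//B3LYP-D3(BJ)/def2-SVP in the gas phase for the methyl member, 30.7 kcal/mol, and that for the hydroxy member, 31.1 kcal/mol, are about the same. From one member to the other, the barrier in electronic energy above the minimum at the reactant end of the path at ωB97M-V/def2-TZVP//B3LYP-D3(BJ)/def2-SVP in the gas phase of the hydroxy member and that of the methyl member lie 0.4 kcal/mol apart, which counts as about the same.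

Next we look at the two saddle points. The changed group stands on C3. The bond to ask about is C3-C4, and for what comes now the bond orders are of Wiberg's kind, in the IAO basis, at B3LYP-D3(BJ)/def2-SVP. The calculation finds that the two members are about the same in the C3-C4 distance, the mean share of their change in bond order that the two forming and breaking bonds have made and the synchronicity, all at the transition state. For the new bond it gives that C1-C4 at the transition state of the methyl member, 1.78 Å, is shorter than that bond at the transition state of the hydroxy member, 1.82 Å. Within the methyl member, C3-C4 at the transition state of the methyl member, 1.88 Å, is longer than C1-C4, 1.78 Å. Within the hydroxy member, C1-C4 at the transition state of the hydroxy member, 1.82 Å, is shorter than C3-C4, 1.86 Å, and C3-C4 and C1-C4 are about equally far along at the transition state of the hydroxy member. On the place along the path, the calculation says that the transition state is central in both members.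

Where does each step end? According to the calculation, the reaction energy in electronic energy between the minima at the two ends of the path at ωB97M-V/def2-TZVP//B3LYP-D3(BJ)/def2-SVP in the gas phase for the methyl member, -31.7 kcal/mol, is lower than that for the hydroxy member, -27.3 kcal/mol.

The geometries' own level remains, where the calculation gives a 28.0 kcal/mol barrier in electronic energy above the minimum at the reactant end of the path at B3LYP-D3(BJ)/def2-SVP in the gas phase for the methyl member. Beside it the calculation puts a 28.6 kcal/mol barrier in electronic energy above the minimum at the reactant end of the path at B3LYP-D3(BJ)/def2-SVP in the gas phase for the hydroxy member.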